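As drawn in `C[Si](C)(C)O[C:7]1=[C:5](C)[CH2:4]C[CH2:6]1>>C[Si](C)(C)O[C:7]1=[CH:6]C[CH:4]=[C:5]1C.[H][H]`, a trimethylsiloxy group sits on C7 and a methyl group on C5, and these two carbons share the ring double bond. C4 stands next to C5 and bears H4. C6 stands next to C7 and bears H6. One unlabelled methylene links C4 to C6.

As drawn, from left to right, this step is a loss of dihydrogen from a five-membered ring (a 1,4-elimination across the ring).

H6-H4 forms, and H6-C6 and C4-H4 break. C6-C7 rises to a double bond, C5-C4 rises to a double bond, and C7-C5 drops to a single bond.

The forecaster reasoned that no catalyst or radical would take part, and it expected the barrier to come from the cost of stretching two strong carbon-hydrogen bonds ahead of the new hydrogen-hydrogen bond. The forecaster reasoned that the oxygen on C7 would stabilize positive charge across C4, C5 and C7. It reasoned that H4 would leave C4 with hydride-like character and that H6 would leave C6 with proton-like character. It expected C4-H4 to lengthen first and H6-H4 to change before H6-C6, which would be the last bond to change. The forecaster judged that the transition state would be central, because the uphill step would push it onward and the lagging H6-C6 would hold it back. The forecaster concluded that the staggered hydrogen transfers would give a path in two stages, with a second phase in which H6-C6 would finally break.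

The setting, unless another is named: electronic energy, B3LYP-D3(BJ)/def2-SVP, the gas phase, with a barrier measured from the minimum at the reactant end of the path. Charges are IAO charges and bond orders are Wiberg bond orders in the IAO basis.

In the calculation, the bonds to follow are H6-H4, H6-C6 and C4-H4: once 24% of the stretch of the path in which the bonds change lies behind, the electronic energy at B3LYP-D3(BJ)/def2-SVP in the gas phase has come to 53.2 kcal/mol above the minimum at the reactant end of the path; H6-H4 measures 1.26 Å (bond order 0.20), H6-C6 measures 1.39 Å (0.68), C4-H4 measures 1.40 Å (0.68).

Where does the transition state lie? The transition state lies at 40% of the stretch of the path in which the bonds change. The calculation gives a barrier of 65.2 kcal/mol at ωB97M-V/def2-TZVP//B3LYP-D3(BJ)/def2-SVP in the gas phase, in electronic energy, above the minimum at the reactant end of the path. The path's own figure is a barrier of 61.1 kcal/mol at B3LYP-D3(BJ)/def2-SVP in the gas phase, in electronic energy, above the minimum at the reactant end of the path. The blind forecast of 60.0 kcal/mol for the barrier in electronic energy above the minimum at the reactant end of the path at B3LYP-D3(BJ)/def2-SVP in the gas phase turned out 1.1 kcal/mol too low, which counts as a hit. The blind forecast that the transition state would be central holds: at the transition state the three forming and breaking bonds stand, on average, at 54% of their change in bond order; under 40% counts as early and over 60% as late, so it is central; the per cent of the stretch measures something else, the place on the way.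

Do C4-H4 and H6-C6 change together? Along the path C4-H4 and H6-C6 change together. For the new bond, H6-H4 has made half of its change by 41% of the stretch of the path in which the bonds change. The blind forecast that H6-H4 would change before H6-C6 along the path has the numbers leaning against it: the bond orders put H6-C6 ahead, though not by enough on every measure for a firm call. For the profile as a whole, the forecast that the path would run in two stages does not hold: the path runs in one stage.

On the far side of the saddle point, H6-C6 and C4-H4 are the bonds to watch: once 51% of the stretch of the path in which the bonds change lies behind, the electronic energy at B3LYP-D3(BJ)/def2-SVP in the gas phase has come to 59.1 kcal/mol above the minimum at the reactant end of the path; H6-H4 measures 0.90 Å (bond order 0.65), H6-C6 measures 1.69 Å (0.26), C4-H4 measures 1.69 Å (0.25).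

The point at 51% of that stretch is not the path's end: its energy stands 29.0 kcal/mol above the minimum at the product end of the path. The step has a reaction energy of 30.1 kcal/mol at B3LYP-D3(BJ)/def2-SVP in the gas phase, in electronic energy, between the minima at the two ends of the path.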